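In `n1cc(C)cc(Oc2[c:3]c(N(C[CH:7]=[CH2:8])C(NC)=O)ncc2CCO)c1>>c1(Oc2cncc(c2)C)[c:3]2c(N(C[CH:7][CH2:8]2)C(=O)NC)ncc1CCO`, C3 is a carbon of a pyridine ring that bears an unpaired electron and no hydrogen. One ring neighbour of C3 carries an aryloxy group, an oxygen link to a methylpyridine ring. The other ring neighbour carries a urea nitrogen, and this nitrogen also holds the allyl group. Within that allyl group, C7 is the inner alkene carbon and C8 the terminal methylene carbon. A hydroxyethyl chain stands on the ring carbon beyond the aryloxy group. What happens here is an attack of an aryl radical on an allyl group that makes a six-membered ring. Between the drawn structures, C8-C3 forms and C8-C7 becomes a single bond, and in the product the unpaired electron stands on C7. How close are C8 and C3 at the transition state, and how long is C8-C7 there? The optimised structure shows C8-C3 of length 2.29 Å in the transition state and a C8-C7 distance of 1.35 Å at the saddle. For C8-C7, the values on either side are a C8-C7 distance of 1.32 Å in the path's first minimum and a C8-C7 distance of 1.48 Å at the path's product end. Set beside them, the new bond has C8-C3 of length 1.51 Å at the end of the path. Two energy questions remain: how high is this step, and where does it finish? OrbMol v2 (a neural network potential) yielded structures and energies. For both answers, counting starts at the path's first minimum, in gas-phase electronic energy. The calculation gives a 6.0 kcal/mol barrier. The balance of the step is a -36.0 kcal/mol reaction energy, between the path's two minima. The barrier comes from one starting conformer. The potential was fitted to ωB97M-V with def2-TZVPD.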